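Start at the acetylamino end of this structure: `CC(=O)Nc1cc(-c2cc(N3CCCCC3)[c:4]([N:1]([C:3](=[O:5])[c:7]3c(F)cccc3Cl)[CH3:6])[n:2]c2)n(C(C)C)n1`. That acetylamino group sits on a pyrazole, whose ring nitrogen next to the linking carbon carries an isopropyl group. The linking carbon joins a pyridine, and walking round that ring we pass a piperidine, held through its nitrogen on the carbon beside C4. C4 itself stands next to the ring nitrogen N2 and bears the amide nitrogen N1. N1 carries the methyl C6 and the carbonyl carbon C3 with its oxygen O5, and C3 holds C7 of a benzene ring with fluorine and chlorine on the ring carbons either side of C7.

What happens here is a turn around the carbon-nitrogen bond of an N-aryl amide. At the nitrogen end of C3-N1 sit the methyl and the pyridine; at the carbon end sit the oxygen and the halogen-bearing ring. OrbMol v2 (a neural network potential) supplied both geometries and energies.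

The drawing leaves some questions open. Which group stands beside O5 at each end of the turn? How far does C3-N1 stretch at the top? Does N1 stay flat there? How does the pyridine tilt about C4-N1? Does the halogen-bearing ring sit still?

In the form it leaves C6 stands on the side of O5, and in the form it reaches C4 does. In the form it leaves the torsion angle O5-C3-N1-C6 is about 5°, at the saddle point 99°, in the form it reaches about 180°. The dihedral angle O5-C3-N1-C4 reads -104° at the saddle point, against about 175° in the form it leaves and about -15° in the form it reaches. At the transition state C6 and C4 straddle the carbonyl plane and lean away from O5. At the transition state C3-N1 is 1.44 Å; it is 1.37 Å in the form it leaves and 1.36 Å in the form it reaches. C3-O5 comes to 1.20 Å in the transition structure, against 1.21 Å in the form it leaves and 1.21 Å in the form it reaches. At the transition state the total of the bond angles around N1 comes to about 355°; it is 359° in the form it leaves and 359° in the form it reaches. At the saddle point the tilt about C4-N1, counted from flat, comes to about 35°; it is about 50° in the form it leaves and about 80° in the form it reaches. A turn about C3-C7 comes with the motion. C3-C7 is 1.51 Å at all three points. The potential imitates ωB97M-V in def2-TZVPD.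

Now the cost of the turn, read along the same path. The halogen-bearing ring and the pyridine both travel with it.

Barriers start from the starting form, in gas-phase electronic energy, except where stated. The path takes a climb of 19.1 kcal/mol in electronic energy to the saddle point, and it carries a barrier of 19.4 kcal/mol in free energy at 298 K, low modes treated after Grimme. The path was followed from a single starting conformer. Counted from the start, the final form is 3.0 kcal/mol higher in electronic energy. In free energy at 298 K, end minus start is 2.1 kcal/mol. The far side holds a return barrier of 16.1 kcal/mol in electronic energy. Just one of the two paths over the top was computed.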